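Student: I have been given this step, `C[C:2]1(C)[CH:3]=[C:7](c2cccnc2)[CH:6]=[CH:5][S:9]1>>C[C:2](C)=[CH:3]/[C:7](c1cccnc1)=[CH:6]\[CH:5]=[S:9]`, and I can read both sides, but I cannot see how one turns into the other. What happens along the way, and how high is the barrier?

Tutor: Begin with the bonds that have to be made and broken. S9-C2 is the one bond that breaks, and no new bond forms between atoms that were apart. Take the rest slowly, atom by atom.

Walk round the ring on the left. S9 is bonded to C2 and to C5. C2 is the saturated ring carbon and carries two methyl groups. From C2 the ring goes on to C3, then to C7, which bears the pyridine ring, then to C6, then to C5 and back to S9. That makes six ring atoms, one of them sulfur.

Now read the drawing on the right. The ring is gone, and a chain runs from C2 through C3, C7, C6 and C5 to S9. S9 stands at the end of that chain, bonded to C5 alone. C2 keeps its two methyl groups and is bonded to C3. The pyridine ring stays on C7 on both sides. The double bonds stand in new places as well. C3-C7 drops to a single bond. C6-C5 drops to a single bond. C2-C3 rises to a double bond. C7-C6 rises to a double bond. S9-C5 rises to a double bond.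

As drawn, from left to right, this step is a six-electron ring opening of a 2H-thiopyran, in which the bond from sulfur to the saturated ring carbon breaks, to an open-chain thiocarbonyl compound with a cis middle double bond.

For the energy along the way we turn to the calculation. The level here is B3LYP-D3(BJ)/def2-SVP in the gas phase and the kind of energy electronic energy, save where another is named; a barrier is measured from the minimum at the reactant end of the path. By bond order is meant the Wiberg bond order in the IAO basis, by charge the IAO charge.

Keep your eye on S9-C2 as we go along the path. The point at 23% of the stretch of the path in which the bonds change has an electronic energy at B3LYP-D3(BJ)/def2-SVP in the gas phase of 12.9 kcal/mol above the minimum at the reactant end of the path, with 2.20 Å for S9-C2 (bond order 0.77).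

At what point has S9-C2 gone through the middle of its change? S9-C2 has made half of its change by 49% of the stretch of the path in which the bonds change.

Where does the transition state lie? 66% of that stretch lies before the transition state.

And how far has the bond change come at that saddle point? Judged by how far the bond change has come at the transition state, 73% (under 40% early, over 60% late), the transition state is late; the per cent of the stretch says where it lies on the way, which is another measure.

How high is the saddle point? The climb comes out as a barrier in electronic energy above the minimum at the reactant end of the path at B3LYP-D3(BJ)/def2-SVP in the gas phase that comes to 21.4 kcal/mol. Beside it stands a barrier in electronic energy above the minimum at the reactant end of the path at ωB97M-V/def2-TZVP//B3LYP-D3(BJ)/def2-SVP in the gas phase that comes to 29.9 kcal/mol. The path has a single stage.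

Now return to S9-C2 and to its two end atoms, C2 and S9. The point at 74% of the stretch of the path in which the bonds change has an electronic energy at B3LYP-D3(BJ)/def2-SVP in the gas phase of 21.2 kcal/mol above the minimum at the reactant end of the path, with 2.71 Å for S9-C2 (bond order 0.20). At 74% of that stretch the path is not yet at its end: the energy there lies 4.2 kcal/mol above the minimum at the product end of the path. The step as drawn carries a reaction energy of 17.0 kcal/mol in electronic energy between the minima at the two ends of the path at B3LYP-D3(BJ)/def2-SVP in the gas phase.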